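I start at the reactant end of the path, with every bond still as drawn. The step as drawn is `C[N+:8](=[CH2:2])[N-:1]C(=O)C(F)(F)F.CC(=O)[C:9]#[CH:6]>>CC(=O)[C:9]1=[CH:6][N:1](C(=O)C(F)(F)F)[N:8](C)[CH2:2]1`. As drawn, from left to right, this step is a 1,3-dipolar cycloaddition of an azomethine imine to an alkyne.

I take the left side. In the azomethine imine, C2 is a methylene carbon double-bonded to N8. N8 carries a methyl group and the formal positive charge. N1 is bonded to N8, carries the formal negative charge and holds the trifluoroacetyl group. In the alkyne, C9 and C6 share a triple bond. C9 holds the acetyl group and C6 holds a hydrogen.

Now the right side. Two bonds form, C2-C9 and N1-C6. The product as drawn has a five-membered ring and carries no formal charges. I walk round it: C9, C6, N1, N8, C2, and back to C9. C9-C6 is drawn triple on the left and double on the right. C2-N8 is drawn double on the left and single on the right. The methyl, acetyl and trifluoroacetyl groups stay on their atoms. Nothing leaves. Every atom on the left stands on the right. That is what the drawing gives me, and I hold to it.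

Now I need numbers. The level is B3LYP-D3(BJ)/def2-SVP in the gas phase, the energies are given in electronic energy and a barrier is counted from the complex of the two partners, unless something else is named. Bond orders are Wiberg bond orders in the IAO basis and charges are IAO charges.

How high is the climb to the transition state? The calculation gives a barrier of 10.4 kcal/mol at B3LYP-D3(BJ)/def2-SVP in the gas phase, in electronic energy, above the complex of the two partners. Beside it stands a barrier of 13.9 kcal/mol at ωB97M-V/def2-TZVP//B3LYP-D3(BJ)/def2-SVP in the gas phase, in electronic energy, above the complex of the two partners. I note both.

Where does the transition state lie? The transition state comes at 36% of the stretch of the path in which the bonds change. How far have the forming bonds come there? Early or late is judged here by the bond orders: on average the two forming bonds have come 26% of their way at the transition state (early under 40%, late over 60%), which makes it early; the place on the way, in per cent of the stretch, is a second measure.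

Do the two new bonds change together or one after the other? Along the path C2-C9 changes before N1-C6. C2-C9 is half changed at 47% of the stretch of the path in which the bonds change, and N1-C6 is half changed at 63% of that stretch. Along the path the bonds change in one stage.

Then I look at C2-C9 and N1-C6 beyond the transition state. The point at 52% of the stretch of the path in which the bonds change has an electronic energy at B3LYP-D3(BJ)/def2-SVP in the gas phase of 6.2 kcal/mol above the complex of the two partners, with 1.91 Å for C2-C9 (bond order 0.60), 2.18 Å for N1-C6 (0.42). I read the same two bonds once more. The point at 97% of that stretch has an energy of -35.8 kcal/mol, with 1.53 Å for C2-C9 (bond order 0.97), 1.54 Å for N1-C6 (1.01). The point at 97% of that stretch is not the path's end: its energy stands 23.3 kcal/mol above the minimum at the product end of the path. The step carries a -59.1 kcal/mol reaction energy at B3LYP-D3(BJ)/def2-SVP in the gas phase, in electronic energy, between the minima at the two ends of the path.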